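The groups at the reacting atoms stand in the drawing: `C[C:6](/[CH:8]=[N:2]/c1cccc(Cl)c1)=[N+:3]=[N-:7]>>C[c:6]1[cH:8][n:2](-c2cccc(Cl)c2)[n:7][n:3]1`.

The step drawn here, read from left to right, is a ring closure of an alpha-diazoimine to a 1,2,3-triazole.

What is the molecule on the left? C6 carries the methyl group and the diazo unit, in which N3 is bonded to C6 and N7 stands at the end. N3 bears the formal positive charge and N7 the formal negative one. C6 is also bonded to C8, which carries one hydrogen and is double-bonded to N2. N2 carries a phenyl ring with a chlorine at a meta position.

What is the molecule on the right? It holds a five-membered ring of two carbons and three nitrogens, and it bears no formal charges. Its ring atoms are C6, C8, N2, N7 and N3, in that order.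

Which bonds are new, and which are gone? N2-N7 is the one new bond, and it joins the imine nitrogen to the end nitrogen of the diazo unit. No bond is gone. N2 has three neighbours on the right: C8, N7 and the phenyl carbon. C8-C6, drawn single on the left, gains double-bond character in the ring. N2-C8, C6-N3 and N3-N7, all drawn double on the left, are ring bonds on the right.

One set of geometries, optimised at B3LYP-D3(BJ)/def2-SVP, serves both levels; the energies are electronic, in the gas phase; reaction energies are differences between the minima at the two ends of the path. From B3LYP/def2-SVP to B3LYP-D3(BJ)/def2-SVP this step's reaction energy goes from -19.3 kcal/mol to -20.2 kcal/mol; the shift is -0.9 kcal/mol. For this class (38 counted steps), shifts run from -1.2 kcal/mol to -0.9 kcal/mol in eight cases of ten, with a median of -0.9 kcal/mol; this step, one of those counted, lies at the upper end of that span. For a further step of this class, its reaction energy at B3LYP/def2-SVP less 0.9 kcal/mol stands for the one at B3LYP-D3(BJ)/def2-SVP, with a margin of 0.3 kcal/mol, as far as that span reaches from the median; the margin tells how well the one level can stand in for the other in this class, not how accurate either is. Worked on this step, -19.3 kcal/mol less 0.9 kcal/mol makes -20.2 kcal/mol: the value at B3LYP-D3(BJ)/def2-SVP, to the tenth.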